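`CO[c:4]1[cH:5][cH:1]o[cH:2]1.COC[CH:3]=[O:8]>>COC[C@@H:3]1[C@H:1]2O[C@H:2]([C:4](OC)=[CH:5]2)[O:8]1`

Which new bond has come furthest at the transition state: the carbon-carbon bond from the aldehyde carbon to a ring carbon beside the furan oxygen, or the carbon-oxygen bond from the carbonyl oxygen to the other such carbon?

The partners are a furan with a methoxy group on the ring, `CO[c:4]1[cH:5][cH:1]o[cH:2]1`, and methoxyacetaldehyde, `COC[CH:3]=[O:8]`. The product `COC[C@@H:3]1[C@H:1]2O[C@H:2]([C:4](OC)=[CH:5]2)[O:8]1` is a bicycle that keeps the old furan oxygen as a bridge. Two bonds form, C1-C3 and C2-O8.

For this furan and aldehyde, at the reactant end of the path the two partners lie side by side in one complex.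

Reactant end of the path, transition state, product end: in that order, the Wiberg orders (IAO basis, at B3LYP-D3(BJ)/def2-SVP) of the bonds that change: C1-C3 0.00, 0.61, 0.94; C2-O8 0.00, 0.36, 0.90; C5-C4 1.21, 1.51, 1.75; C1-C5 1.63, 1.19, 1.01; C4-C2 1.54, 1.19, 0.95; C3-O8 1.92, 1.33, 0.95.

C1 is the furan carbon next to the ring oxygen on the side away from the methoxy group, C3 is the aldehyde carbon with the methoxymethyl group on it, and O8 is the carbonyl oxygen. By the computed orders, among the bonds that form or break the one furthest along at the transition state is C1-C3, which forms, at 65% of its change in bond order; the one least far along is C2-O8, which forms, at 39%.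

Again reactant end, transition state, product end of the path: the labelled atoms' IAO charges, at B3LYP-D3(BJ)/def2-SVP, in e: C1 0.04, 0.05, 0.07; C5 -0.23, -0.20, -0.25; C4 0.15, 0.17, 0.17; C2 -0.09, 0.13, 0.24; C3 0.28, 0.13, 0.08; O8 -0.39, -0.51, -0.42.

C2 is the furan carbon that lies between the ring oxygen and the methoxy-bearing carbon C4, and O8 becomes its second oxygen neighbour in the product. In the calculation, among the labelled atoms C2 has become more positive by 0.22 e on the way to the transition state, more than any other.

C3 starts as the carbonyl carbon of the aldehyde and finishes as a ring carbon bonded to C1 and O8. On that side, the largest shift toward negative charge among the labelled atoms on the way to the transition state is C3's: 0.15 e.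

Most of the shift in charge on the labelled atoms is done by the transition state.

Reactant end of the path, transition state, product end: in that order, the sum of the Wiberg orders of the changing bonds that end at one atom: C3 (C1-C3 and C3-O8): 1.92, 1.94, 1.89, all three within 0.10 of each other; C2 (C2-O8 and C4-C2): 1.54, 1.55, 1.85, the transition state's neither the lowest nor the highest of the three by as much as 0.10.

For the endo approach of the aldehyde to the furan, through a ring of six reacting atoms, the calculation gives a barrier of 21.2 kcal/mol in electronic energy above the separated molecules at ωB97M-V/def2-TZVP//B3LYP-D3(BJ)/def2-SVP in the gas phase.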